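`C=[C:6]1C[CH:2]1/[CH:7]=[N:8]/C`

I start with the ring in which the bonds change, four atoms at the saddle point, C2, C7, N8 and C6, in the step `C=[C:6]1C[CH:2]1/[CH:7]=[N:8]/C>>C=[C:6]1C[CH:2]=[CH:7][N:8]1C`. Now the structures, one at a time. On the left, C2 and C6 belong to a ring of three carbon atoms. C6 carries a terminal methylene group through a double bond. C2 carries C7. C7 is doubly bonded to N8, and N8 bears a methyl group. On the right, the ring has five atoms: C6, the ring methylene carbon, C2, C7 and N8. The terminal methylene group stays on C6. The methyl group stays on N8.

So I can write the changes down. C2-C6 breaks. C6-N8 forms. C2-C7 rises to a double bond. C7-N8 drops to a single bond. I commit to that list and move on to the energies.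

The saddle point and the minima on both sides were optimised at B3LYP-D3(BJ)/def2-SVP. Every other level here is a single point on those structures. How high is the saddle point? What separates the two minima? What do the other levels give for these same structures, and how far is that from the geometry's own level? The level is B3LYP-D3(BJ)/def2-SVP in the gas phase and the energies are given in electronic energy, unless something else is named; a barrier is counted from the minimum at the reactant end of the path.

I take the climb now: the calculation gives a barrier in electronic energy above the minimum at the reactant end of the path at B3LYP-D3(BJ)/def2-SVP in the gas phase that comes to 52.4 kcal/mol. The step as a whole comes out with a reaction energy in electronic energy between the minima at the two ends of the path at B3LYP-D3(BJ)/def2-SVP in the gas phase that comes to -33.4 kcal/mol.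

Now I change the level and keep the structures. I write down a barrier in electronic energy above the minimum at the reactant end of the path at B3LYP/def2-SVP//B3LYP-D3(BJ)/def2-SVP in the gas phase that comes to 53.5 kcal/mol. Beside it goes a reaction energy in electronic energy between the minima at the two ends of the path at B3LYP/def2-SVP//B3LYP-D3(BJ)/def2-SVP in the gas phase that comes to -31.4 kcal/mol.

One level remains. Same two questions, same structures. For the saddle point I note a barrier in electronic energy above the minimum at the reactant end of the path at ωB97M-V/def2-TZVP//B3LYP-D3(BJ)/def2-SVP in the gas phase that comes to 56.6 kcal/mol. For the two minima I note a reaction energy in electronic energy between the minima at the two ends of the path at ωB97M-V/def2-TZVP//B3LYP-D3(BJ)/def2-SVP in the gas phase that comes to -31.5 kcal/mol. Last, I set this level against the geometry's own. Going from B3LYP-D3(BJ)/def2-SVP to ωB97M-V/def2-TZVP//B3LYP-D3(BJ)/def2-SVP, in electronic energy in the gas phase, raises the barrier, counted from the minimum at the reactant end of the path, by 4.1 kcal/mol.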